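A: On seeing the structures, the forecaster thought of an oxygen shift over a three-carbon unit. The reactant is `[H]/N=C/[O:9][CH2:6][C:7]#[CH:4]` and the product is `[H]/N=C/[O:9][CH:4]=[C:7]=[CH2:6]`.

B: What do the drawings themselves require?

A: O9-C6 breaks and O9-C4 forms. C7-C4 is drawn triple in the reactant and double in the product. C6-C7 rises to a double bond. The reacting atoms O9, C6, C7 and C4 make a ring of four atoms at the transition state.

B: How did the forecaster get from that ring to a barrier?

A: The forecaster reasoned that O9 would have to bridge both terminal carbons at once in a tight ring. It reasoned that the orbital phases of the carbon unit should hamper such a shift, so a great height above both minima was expected. The forecaster thought that a lone pair on oxygen could feed the new bond and ease things somewhat.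

B: And the group on the other side of O9?

A: The forecaster argued that it would make O9 a better leaving group at one carbon and a weaker nucleophile toward the other. It reasoned that these two effects should roughly cancel.

B: What about the geometry?

A: The forecaster expected reactant and product to lie close in energy. From that it reasoned that the transition state should be central, and that both carbon-oxygen distances would be stretched beyond an ordinary single bond and alike in length.

B: Then geometry before energy. What are the reference lengths?

A: The calculation gives O9-C6 measuring 1.45 Å in the reactant as the data set optimised it. It also gives O9-C4 measuring 1.39 Å in the product as the data set optimised it.

B: And at the saddle point?

A: There the calculation gives lengths of 1.91 Å for O9-C4 and 2.05 Å for O9-C6 at the transition state.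

B: Before any bond orders, say what they are.

A: A word on definitions: the charges are IAO charges and the bond orders are of Wiberg's kind, in the IAO basis, at B3LYP-D3(BJ)/def2-SVP on the data set's geometries. On how much of each change is present in that one picture: O9-C4 stands at 44% of its change in bond order at the transition state, and O9-C6 stands at 58% of its change in bond order. The average is a figure of its own: on average the two forming and breaking bonds stand at 51% of their change in bond order.

B: What of the two carbon-carbon bonds?

A: The calculation finds C7-C4 with a bond order of 2.22 and C6-C7 with a bond order of 1.41.

B: Does oxygen carry extra charge there?

A: The calculation puts O9 with a charge of -0.32 e in the reactant as the data set optimised it, and it puts O9 with a charge of -0.42 e at the transition state.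

B: Now the energies. State the convention.

A: For the energies, barriers are counted from the reactant as the data set optimised it; unless something else is named they are given in electronic energy, in the gas phase, at B97-D3/def2-mSVP. The energies at B97-D3/def2-mSVP are those of the data set of Grambow, Pattanaik and Green; the set checked that the motion of the imaginary mode fits the bonds that change and reports no path followed down from the saddle point; bond orders, charges and any energy named at B3LYP-D3(BJ)/def2-SVP are ours, on the data set's geometries.

B: How high is the saddle point?

A: The calculation gives a barrier of 60.4 kcal/mol in electronic energy at B97-D3/def2-mSVP in the gas phase (above the reactant as the data set optimised it).

B: And the balance between the two sides?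

A: The calculation gives a reaction energy of -1.5 kcal/mol in electronic energy at B97-D3/def2-mSVP in the gas phase (between the two sides as the data set optimised them). For the way back it gives a reverse barrier of 61.9 kcal/mol in electronic energy at B97-D3/def2-mSVP in the gas phase (above the product as the data set optimised it).

B: Is there a second estimate?

A: Our own single point gives a barrier of 69.7 kcal/mol in electronic energy at B3LYP-D3(BJ)/def2-SVP//B97-D3/def2-mSVP in the gas phase (above the reactant as the data set optimised it).

B: Then the verdicts, item by item. The barrier?

A: On the height: the blind forecast of 62.0 kcal/mol for the barrier in electronic energy at B97-D3/def2-mSVP in the gas phase (above the reactant as the data set optimised it) came out 1.6 kcal/mol too high, which counts as a hit.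

B: The place of the transition state?

A: On that item: the blind forecast that the transition state would be central holds: the saddle point is central.

B: The forming bond?

A: On its length: the blind forecast of 2.05 Å for O9-C4 at the transition state came out 0.14 Å too long, which counts as a hit.

B: And the breaking bond?

A: On its length: the forecast of 2.02 Å for O9-C6 came out 0.03 Å too short, which counts as a hit.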